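`CC[C:9]1=[CH:5][S:4][C:8](C)(C)[CH:7]=[CH:3]1>>CC/[C:9]([CH:5]=[S:4])=[CH:3]/[CH:7]=[C:8](C)C`

`C[C:8]1(C)[CH:7]=[CH:3][C:9](c2cccc(C#N)c2)=[CH:5][S:4]1>>C[C:8](C)=[CH:7]/[CH:3]=[C:9](/c1cccc(C#N)c1)[CH:5]=[S:4]`

Taken from left to right as drawn, each of the two reactions is a six-electron ring opening of a 2H-thiopyran, in which the bond from sulfur to the saturated ring carbon breaks, to an open-chain thiocarbonyl compound with a cis middle double bond.

The same six atoms carry the change in the ethyl member and in the 3-cyanophenyl member. The left-hand side of each is a six-membered ring with one sulfur atom and two methyl groups on a single ring carbon. By its labels, that ring runs S4, C5, C9, C3, C7, C8 and back to S4; C8 is the carbon with the two methyl groups, and the drawn double bonds are C9-C5 and C7-C3. The right-hand side of each is an open chain of the same atoms in the same sequence, with S4 at one end and C8 at the other. S4-C8 breaks, and the ring is gone. S4-C5 rises to a double bond, C3-C9 rises to a double bond in the middle of the chain, and C8-C7 rises to a double bond at the end that carries the two methyl groups. C9-C5 drops to a single bond, and C7-C3 drops to a single bond.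

The one group changed is the substituent on C9: an ethyl group in the ethyl member, a 3-cyanophenyl group in the 3-cyanophenyl member. On the left-hand side it sits on a ring carbon of the C9-C5 double bond, an atom whose bonds change. The broken bond lies further off: C5 stands between C9 and S4, and C3 and C7 stand between C9 and C8. On the right-hand side the group sits on a carbon of the C3-C9 double bond, next to C5 of the thiocarbonyl group.

Only the level changes; the reaction energies stay electronic and in the gas phase; right-hand side less left-hand side, taken between the reactant and the product, each at its lowest located minimum: that is either member's reaction energy; structures are not part of the comparison: reactants and products are those optimised at B3LYP-D3(BJ)/def2-SVP for both levels; which member has the lower, that is the more negative, reaction energy is said only for differences above 1.0 kcal/mol.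

For the reaction energy at B3LYP-D3(BJ)/def2-SVP the calculation returns 10.5 kcal/mol for the ethyl member and 13.0 kcal/mol for the 3-cyanophenyl member: the ethyl member is lower in reaction energy by 2.5 kcal/mol.

Taken at B3LYP-D3(BJ)/def2-TZVP, the reaction energy is 10.3 kcal/mol in the ethyl member's case and 12.5 kcal/mol in the 3-cyanophenyl member's: the ethyl member is lower in reaction energy by 2.2 kcal/mol.

On paper, the 3-cyanophenyl member's reaction forwards and the ethyl member's backwards add up to an exchange, whose energy is the 3-cyanophenyl member's reaction energy less the ethyl member's.

As the level changes, the ethyl member's reaction energy shifts by -0.2 kcal/mol, the 3-cyanophenyl member's by -0.5 kcal/mol; with its sign, the difference is +2.5 kcal/mol before and +2.2 kcal/mol after the change, 0.3 kcal/mol apart.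

Within the class (263 counted pairs from 242 reactions), the median sizes are 0.6 kcal/mol for the shift of a reaction energy and 0.4 kcal/mol for the change of a difference; in eight pairs out of ten the change stays at 0.7 kcal/mol or less; a lower member can be named at B3LYP-D3(BJ)/def2-SVP in 222 pairs: at B3LYP-D3(BJ)/def2-TZVP the same member is lower in 216, the other in none, and the call is too close in 6; this pair was itself counted for the class.

If a further pair from the class is to be judged, estimate the difference at B3LYP-D3(BJ)/def2-TZVP by the one at B3LYP-D3(BJ)/def2-SVP; eight times out of ten the two lie within 0.7 kcal/mol; the lower member stays the lower in 216 of 222 pairs that can be ranked; single reaction energies are shifted more, but less than twice as much: 0.6 kcal/mol against 0.4 kcal/mol in the median; the accuracy of either level is not what these counts test.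

Carried over unchanged, this pair's difference would be off by 0.3 kcal/mol, within the 0.7 kcal/mol allowed; the ethyl member stays the lower member, at B3LYP-D3(BJ)/def2-SVP and at B3LYP-D3(BJ)/def2-TZVP.

How often such an estimate holds was counted on some computed cases of the class; for further cases it may hold less often.

With the geometries unchanged, a better level, ωB97M-V/def2-TZVP, gives reaction energies of +17.5 kcal/mol for the ethyl member and +19.2 kcal/mol for the 3-cyanophenyl member.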